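`C[c:8]1o[c:4](N)[c:2](C)[c:7]1C`

Let us put the bonds on the board one by one. C4-C8 forms. That is the one new bond as drawn. C4-C2 drops to a single bond, C2-C7 rises to a double bond, and C8-C7 drops to a single bond. We start from `C[c:8]1o[c:4](N)[c:2](C)[c:7]1C`, a five-membered ring holding one oxygen, in which C4 and C8 are the two carbons on either side of that oxygen. C4 carries the amino group, C8 carries a methyl group, and C2 and C7 carry a methyl group each. We end at `C[C:8]12O[C:4]1(N)[C:2](C)=[C:7]2C`. There C4 and C8 are joined directly, so we can read two small rings off the drawing: a three-membered ring made of C4, C8 and the oxygen, and a four-membered ring made of C4, C2, C7 and C8, with the double bond between C2 and C7. The two rings share the new bond. The reacting atoms C4 and C8 at the transition state form a ring of three atoms with the bridging oxygen.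

What do we want to know? How high does the energy stand along the way? Where on the path does the transition state lie? How long is the contact between C4 and C8 at each place where we stop, and how much bond is in it?

Two conventions, so that we all speak of the same things: bond orders are Wiberg bond orders in the IAO basis. And for the energies, the level is B3LYP-D3(BJ)/def2-SVP in the gas phase and the energies are given in electronic energy, unless something else is named; a barrier is counted from the minimum at the reactant end of the path.

Now we walk from the reactant end. We stop near the start of the stretch and look across the ring at the two carbons beside the oxygen; the calculation gives that 2% into the stretch of the path in which the bonds change, the electronic energy at B3LYP-D3(BJ)/def2-SVP in the gas phase stands at 84.9 kcal/mol above the minimum at the reactant end of the path; C4-C8 is 2.05 Å long (bond order 0.14).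

Does the path pause anywhere between the two ends? By the calculation, the path has a single stage.

Where is the top? The calculation finds that the transition state comes at 32% of the stretch of the path in which the bonds change, and judged by how far the bond changes have come, the transition state is early.

Next we walk past the top and ask the same of the same pair of carbons. By the calculation, 52% into the stretch of the path in which the bonds change, the electronic energy at B3LYP-D3(BJ)/def2-SVP in the gas phase stands at 86.0 kcal/mol above the minimum at the reactant end of the path; C4-C8 is 1.75 Å long (bond order 0.56).

Where along the stretch does the new bond pass the middle of its own change? The calculation says that C4-C8 reaches half of its change at 45% of the stretch of the path in which the bonds change.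

That leaves the height of the top itself. For the path as we have walked it, the calculation gives a barrier of 87.8 kcal/mol in electronic energy above the minimum at the reactant end of the path at B3LYP-D3(BJ)/def2-SVP in the gas phase. On the same geometries, the second calculation gives a barrier of 86.4 kcal/mol in electronic energy above the minimum at the reactant end of the path at ωB97M-V/def2-TZVP//B3LYP-D3(BJ)/def2-SVP in the gas phase.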